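Where on its path does the saddle point of this step lie, and how does that place stand among the steps of its class?

In `CC(=O)[N-:2]/[N+:8](C)=[N:7]/C.C[C:4](C)=[CH2:5]>>CC(=O)[N:2]1[N:8](C)[N:7](C)[C:4](C)(C)[CH2:5]1`, an acetyl group sits on N2, one methyl group sits on N8, another on N7, two methyl groups sit on C4, and two hydrogens sit on C5. As drawn, from left to right, this step is a 1,3-dipolar cycloaddition of an azimine to an alkene.

The azimine is `CC(=O)[N-:2]/[N+:8](C)=[N:7]/C`. Its three nitrogens form an open chain with N8 in the middle. N2 stands at one end of that chain and carries the formal negative charge. The neighbour of N2 outside the chain is the carbonyl carbon of the acetyl group. N8 carries the formal positive charge, and N7-N8 is drawn as a double bond. N7 stands at the other end of the chain, and its one substituent is a methyl group. None of the three nitrogens carries a hydrogen.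

The alkene is `C[C:4](C)=[CH2:5]`. Its double bond, C4-C5, joins a carbon with two methyl groups to a methylene end. C4 carries no hydrogen.

The reacting atoms number five: three nitrogens from the azimine and two carbons from the alkene. Each end of the nitrogen chain meets one end of the alkene. The nitrogen with the methyl group, N7, meets the carbon with the two methyl groups, C4, and N7-C4 is a new bond. The nitrogen with the acetyl group, N2, meets the methylene end, C5, and N2-C5 is a new bond. In the same step, N7-N8 drops to a single bond and C4-C5 drops to a single bond. Each of these pairs of atoms stays joined. The formal charges on N2 and N8 are gone in the product, which is drawn neutral at every atom.

The product is `CC(=O)[N:2]1[N:8](C)[N:7](C)[C:4](C)(C)[CH2:5]1`. Its ring has five members: N2, N8, N7, C4 and C5. The three nitrogens stand in a row in that ring, and the two carbons complete it. The acetyl group stays on N2, outside the ring, and its carbon-oxygen double bond is drawn alike on both sides of the reaction. The methyl groups stay on N8, N7 and C4, and C5 is a ring methylene between C4 and N2.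

A bond's progress is the share made of its change in Wiberg bond order from end to end of the path; the energies, electronic, in the gas phase, at B3LYP-D3(BJ)/def2-SVP, count from the complex of the two partners. 18.6 kcal/mol is the barrier, -24.2 kcal/mol the reaction energy. The saddle point in numbers: N7-C4 2.15 Å (bond order 0.37) and N2-C5 2.13 Å (bond order 0.38). On the mean the two forming bonds have come 39% of their way at the saddle point; the 202 steps of its class computed alike show a median of 39%, eight of ten between 34% and 42%: this step lies inside that span. These steps split at their median reaction energy, -29.3 kcal/mol: the more downhill half has its saddle points at a median of 37%, the other half at 39%: in this class the bonds have come less far at the saddle points of the more downhill steps; this step is of the less downhill half. Its class beside two others computed alike, in the order of their median reaction energies; each gives that median and the median of how far the bonds have come at the saddle points: 154 steps of the kind a 1,3-dipolar cycloaddition of an azide to an alkyne: -66.5 kcal/mol, 22%; this step's own class, 202 steps: -29.3 kcal/mol, 39%; 50 steps of the kind a 1,2-shift of silicon from carbon to oxygen in an acylsilane: +32.5 kcal/mol, 56%. On a next step of this step's class allow for 5 points to either side of the class's median: eight of ten or more of its steps lie within that; less far the more downhill that next step is.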